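A: Start with the ring of `CO[C:8]1=[CH:7][CH:4]=[CH:1][CH2:2][S:3]1`. C8 carries a methoxy group and is bonded to S3. The other neighbour of S3 is the methylene carbon C2, and C7, C4 and C1 each carry one hydrogen.

B: And the drawn change?

A: The step as drawn is `CO[C:8]1=[CH:7][CH:4]=[CH:1][CH2:2][S:3]1>>CO[C:8](/[CH:7]=[CH:4]\[CH:1]=[CH2:2])=[S:3]`. As drawn, from left to right, this step is a six-electron ring opening of a 2H-thiopyran, in which the bond from sulfur to the saturated ring carbon breaks, to an open-chain thiocarbonyl compound with a cis middle double bond.

B: Which bonds does the drawing change?

A: S3-C2 breaks. In the same step S3-C8 rises to a double bond and C7-C8 drops to a single bond. C4-C7 rises to a double bond, C1-C4 drops to a single bond, and C2-C1 rises to a double bond. The methoxy group stays on C8 on both sides of the arrow.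

B: What would one expect from the structures alone?

A: The forecaster reasoned that no atom would leave and that no large charges would develop, so the path should run in one stage. The forecaster thought that the carbon-sulfur double bond would be too weak to repay the lost single bond, so the open form should lie above the closed ring.

B: And the position of the saddle point?

A: A step that climbs in this way should have a late transition state, with S3-C2 largely broken.

B: What about its height?

A: The forecaster reasoned that the barrier would be set by the cost of that weak thiocarbonyl, against the gains of diene conjugation and donation from the methoxy oxygen.

B: Then on to the calculation.

A: The level is B3LYP-D3(BJ)/def2-SVP in the gas phase, the energies are given in electronic energy and a barrier is counted from the minimum at the reactant end of the path, unless something else is named. The charges are IAO charges and the bond orders are of Wiberg's kind, in the IAO basis.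

B: Take the atoms S3 and C2. Where do they stand near the start of the stretch?

A: At 4% of the stretch of the path in which the bonds change, the electronic energy at B3LYP-D3(BJ)/def2-SVP in the gas phase is 4.8 kcal/mol above the minimum at the reactant end of the path, with S3-C2 at 1.95 Å (bond order 0.93).

B: Where does the transition state lie?

A: The transition state is reached at 58% of the stretch of the path in which the bonds change. Looking at S3-C2 there, at 58% of the stretch of the path in which the bonds change, the electronic energy at B3LYP-D3(BJ)/def2-SVP in the gas phase is 16.4 kcal/mol above the minimum at the reactant end of the path, with S3-C2 at 2.41 Å (bond order 0.43). From the point at 58% of that stretch the energy has 10.5 kcal/mol yet to fall to the minimum at the product end of the path. The calculation gives a reaction energy of 5.9 kcal/mol at B3LYP-D3(BJ)/def2-SVP in the gas phase, in electronic energy, between the minima at the two ends of the path.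

B: What about the place of the transition state on the path?

A: The blind forecast that the transition state would be late holds: judged by how far the bond changes have come, the transition state is late.

B: And the shape of the path?

A: The forecast that the path would run in one stage holds: the path has a single stage.

B: How high is the pass?

A: The climb comes out as a 23.5 kcal/mol barrier at ωB97M-V/def2-TZVP//B3LYP-D3(BJ)/def2-SVP in the gas phase, in electronic energy, above the minimum at the reactant end of the path. The path itself has a 16.4 kcal/mol barrier at B3LYP-D3(BJ)/def2-SVP in the gas phase, in electronic energy, above the minimum at the reactant end of the path. The blind forecast of 31.0 kcal/mol for the barrier in electronic energy above the minimum at the reactant end of the path at B3LYP-D3(BJ)/def2-SVP in the gas phase lies 14.6 kcal/mol over the calculated value.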